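How much of the product already exists at the top of this step's barrier? The step as drawn is `C[N+:8](=[CH2:9])[C-:7](C(F)(F)F)[C:4](C1CCC1)=[O:1]>>C[N:8]1[CH2:9][O:1][C:4](C2CCC2)=[C:7]1C(F)(F)F`. As drawn, from left to right, this step is a ring closure of an acyl azomethine ylide to a 4-oxazoline.

Read the left side atom by atom. N8 carries the formal plus charge, a methyl group and a double bond to the methylene carbon C9. Its other neighbour, C7, carries the formal minus charge and the trifluoromethyl group. C7 is joined to the carbonyl carbon C4, which bears a cyclobutyl ring and the oxygen O1. On the right side, O1 is bonded to C9, so a ring closes. The product holds a five-membered ring with nitrogen and oxygen in it. One bond forms, C9-O1, and none breaks. The drawing also asks for changes among the bonds already there: N8-C9 drops to a single bond, C4-O1 drops to a single bond, and C7-C4 rises to a double bond.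

The drawing leaves the spacing of these events open. Do they run as one event, or does the path pause at an intermediate? How far has the new bond come at the saddle point, and what happens to the charge at its two ends?

Distance is the plainest thing to ask for. The optimised saddle point has C9-O1 measuring 2.05 Å at the transition state, set against C9-O1 measuring 1.44 Å at the product end of the path. A length leaves the bonding itself open, and here by bond order is meant the Wiberg bond order in the IAO basis, by charge the IAO charge, at B3LYP-D3(BJ)/def2-SVP. C9-O1 stands at 32% of its change in bond order at the transition state, with a C9-O1 bond order of 0.36. Beside it the saddle point shows a C7-C4 bond order of 1.38, an N8-C9 bond order of 1.45 and a C4-O1 bond order of 1.44. This is an early transition state. As for the pause, the path has a single stage.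

Now the two ends of the new bond. The methylene carbon has -0.17 e on C9 at the reactant end of the path, then -0.03 e on C9 at the transition state. The oxygen has -0.49 e on O1 at the reactant end of the path, then -0.46 e on O1 at the transition state.

What remains is the height of the summit and the place where the path ends. For the energies, unless something else is named, barriers are counted from the reactant at its lowest located minimum and given in free energy (low modes after Grimme, 1 M), in the gas phase, at ωB97M-V/def2-TZVP//B3LYP-D3(BJ)/def2-SVP. The calculation gives a barrier of 1.7 kcal/mol above the reactant at its lowest located minimum, in free energy (low modes after Grimme, 1 M) at ωB97M-V/def2-TZVP//B3LYP-D3(BJ)/def2-SVP in the gas phase. The step closes with a -16.2 kcal/mol reaction energy between the reactant and the product, each at its lowest located minimum, in free energy (low modes after Grimme, 1 M) at ωB97M-V/def2-TZVP//B3LYP-D3(BJ)/def2-SVP in the gas phase.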